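Look at the bonds that have to be made and broken in `C/[N+:4]([CH2-:5])=[CH:1]\C#N.C[C:6]#[C:3]C#N>>C[N:4]1[CH2:5][C:3](C#N)=[C:6](C)[C@@H:1]1C#N`. What has to form? Two new bonds, C1-C6 and C5-C3. What has to break? No bond breaks outright; the other changes are changes of bond order.

Take the left-hand partner, `[CH2-:5]/[N+:4](C)=[CH:1]/C#N`, and read it as a chain of three atoms. C5 is a methylene end with a formal negative charge. N4, in the middle, has a formal positive charge and a methyl group. C1 has one hydrogen and a cyano group, and the drawing joins it to N4 by a double bond. The other partner, `C[C:6]#[C:3]C#N`, is an alkyne with two different ends: C6 bears a methyl group and C3 bears a cyano group.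

Which end of the chain meets which end of the alkyne? You can read that off the drawn product, `C[C:6]1=[C:3](C#N)[CH2:5][N:4](C)[C@H:1]1C#N`. Walk round its five-membered ring: N4 to C5, C5 to C3, C3 to C6, C6 to C1, and C1 back to N4. In this ring C5 holds two hydrogens, N4 and C3. C3 holds C5, C6 and its cyano group, while C6 holds C1, C3 and its methyl group. C1 holds N4, C6, one hydrogen and its cyano group, and it is drawn as a stereocentre. C1-N4 drops to a single bond, and C6-C3 drops to a double bond, the one double bond of the ring. Both cyano groups and both methyl groups stay on their atoms, and no atom of the product has a formal charge.

How high is the barrier on the way to this ring? Each number in a solvent rests on single points at the gas-phase geometries, in electronic energy at B3LYP-D3(BJ)/def2-SVP, and is set against the gas phase; the barrier is counted from the complex of the two partners; up to 0.5 kcal/mol counts as about the same. The calculation finds a barrier of 7.3 kcal/mol in the gas phase. In the conductor-like model acetonitrile lowers the barrier by 2.5 kcal/mol and toluene lowers it by 1.3 kcal/mol. In SMD acetonitrile lowers the barrier by 2.0 kcal/mol and toluene lowers it by 0.5 kcal/mol: the second counts as about the same as in the gas phase. For toluene SMD leaves the barrier 0.8 kcal/mol above the conductor-like model's, the larger of the two gaps between the models. By charge is meant the IAO charge. The labelled atoms are C1, the cyano-bearing end of the chain, N4, its nitrogen, C5, its methylene end, and C6 and C3, the methyl-bearing and cyano-bearing alkyne carbons; at them C1-C6 and C5-C3 form, C1-N4 drops to a single bond and C6-C3 drops to a double bond. At the transition state the labelled atoms bear 0.20 e less charge, signs aside, than at the reactant end of the path. Take 100 steps computed alike whose labelled atoms bear over 0.10 e less charge, signs aside, at the transition state: acetonitrile in the conductor-like model lowers the barrier in 31 of them, leaves it about the same in 36 and raises it in 33; this step is among the 31 with the lower barrier; in SMD acetonitrile lowers this step's barrier.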